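`CCO[C:4]1=[C:6](Cl)[CH2:7][N:5]=[N:8][CH2:3]1`

What has to happen to C7-N5 and C3-N8 in `CCO[C:4]1=[C:6](Cl)[CH2:7][N:5]=[N:8][CH2:3]1>>CCO[C:4]([C:6](Cl)=[CH2:7])=[CH2:3].[N:5]#[N:8]`?

Both of those bonds have to break, and every bond that gains order joins atoms already bonded in the reactant. The step drawn here, read from left to right, is a retro-Diels-Alder loss of dinitrogen from a 3,6-dihydropyridazine to a diene.

Take the reactant atom by atom. It is a ring of six atoms, four carbons and two nitrogens. C3 and C7 are methylene carbons, and each is bonded to one nitrogen of the ring: C3 to N8, C7 to N5. N5 and N8 are neighbours joined by a double bond, and C4 and C6 are neighbours joined by a double bond as well. C3 is bonded to C4, and C7 is bonded to C6. C4 carries the ethoxy group through its oxygen, and C6 carries a chlorine atom.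

The product side holds two separate molecules. One is dinitrogen, made of N5 and N8, and there N8-N5 rises to a triple bond. The other is an open chain of four carbons, C3, C4, C6 and C7, with methylene ends at C3 and C7, the ethoxy group on C4 and chlorine on C6. In that diene, C4-C3 rises to a double bond, C7-C6 rises to a double bond, and C6-C4 drops to a single bond.

The comparison is of electronic energies in the gas phase; by reaction energy is meant the difference between the separate, relaxed molecules of the two sides; only the level of the energy changes: the geometries are those of B3LYP-D3(BJ)/def2-SVP. This step's reaction energy reads -39.4 kcal/mol at B3LYP/def2-SVP and -35.3 kcal/mol at B3LYP-D3(BJ)/def2-SVP; that is a shift of +4.1 kcal/mol. In this class, with 345 steps counted, the same change of level shifts the reaction energy by +3.9 kcal/mol in the median, by +3.3 kcal/mol to +5.6 kcal/mol in eight of ten; this step is among those counted and lies inside that span. As to a further step of the class, add 3.9 kcal/mol to the value at B3LYP/def2-SVP, and the result estimates its reaction energy at B3LYP-D3(BJ)/def2-SVP, give or take 1.7 kcal/mol (how far the span above reaches from its median); what the margin covers is the shift's spread among the counted steps, not the error of either level. Worked on this step, -39.4 kcal/mol plus 3.9 kcal/mol makes -35.5 kcal/mol, where B3LYP-D3(BJ)/def2-SVP gives -35.3 kcal/mol, a gap of 0.2 kcal/mol, inside the margin. B3LYP-D3(BJ)/def2-SVP puts this step's reaction energy too high: on the same geometries ωB97M-V/def2-TZVP gives -41.2 kcal/mol.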